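Let us put the step on the board, `CCOC(=O)[C:3](/[CH:1]=[CH:5]\[CH:6]=[CH2:9])=[C:2]=O>>CCOC(=O)[C:3]1=[CH:1][CH:5]=[CH:6][CH2:9][C:2]1=O`, and start with the bonds. C2-C9 forms, and it is the one new bond; as drawn, no bond breaks outright. The rest is a redistribution along the chain. C3-C1 rises to a double bond, and C5-C6 rises to a double bond. C2-C3 drops to a single bond, C1-C5 drops to a single bond, and C6-C9 drops to a single bond.

Now look at the two atoms that meet. C9 is the terminal methylene carbon of the reactant, and C2 is doubly bonded to both C3 and its oxygen. The ester group stands on C3 on both sides of the arrow. Counting round the product, we pass through C2, C3, C1, C5, C6 and C9: a six-membered ring.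

The step drawn here, read from left to right, is a six-electron ring closure of a dienylketene to a cyclohexa-2,4-dienone.

We have one saddle point to discuss. It and the minima on both sides are optimised at B3LYP-D3(BJ)/def2-SVP, and each other level we write up today is a single point on those geometries. Two questions stand open. How high is the barrier, and how much energy does the step release? And how far do those numbers differ from level to level?

The level is B3LYP-D3(BJ)/def2-SVP in the gas phase and the energies are given in electronic energy, unless something else is named; a barrier is counted from the reactant at its lowest located minimum. We begin at the geometry's own level, where the calculation arrives at a barrier of 11.1 kcal/mol in electronic energy above the reactant at its lowest located minimum at B3LYP-D3(BJ)/def2-SVP in the gas phase. For the step as a whole, we write down a reaction energy of -20.1 kcal/mol in electronic energy between the separate, relaxed molecules of the two sides at B3LYP-D3(BJ)/def2-SVP in the gas phase.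

What does the second basis set give for the same functional? On those geometries we arrive at a barrier of 12.3 kcal/mol in electronic energy above the reactant at its lowest located minimum at B3LYP-D3(BJ)/def2-TZVP//B3LYP-D3(BJ)/def2-SVP in the gas phase. Beside it on the board goes a reaction energy of -17.5 kcal/mol in electronic energy between the separate, relaxed molecules of the two sides at B3LYP-D3(BJ)/def2-TZVP//B3LYP-D3(BJ)/def2-SVP in the gas phase. In electronic energy in the gas phase, the change from B3LYP-D3(BJ)/def2-SVP to B3LYP-D3(BJ)/def2-TZVP//B3LYP-D3(BJ)/def2-SVP raises the barrier, counted from the reactant at its lowest located minimum, by 1.2 kcal/mol.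

Now we write up a second functional, with two basis sets in turn. The next column opens with a barrier of 11.9 kcal/mol in electronic energy above the reactant at its lowest located minimum at M06-2X/6-31G(d)//B3LYP-D3(BJ)/def2-SVP in the gas phase. Under it we note a reaction energy of -23.5 kcal/mol in electronic energy between the separate, relaxed molecules of the two sides at M06-2X/6-31G(d)//B3LYP-D3(BJ)/def2-SVP in the gas phase. In electronic energy in the gas phase, the change from B3LYP-D3(BJ)/def2-SVP to M06-2X/6-31G(d)//B3LYP-D3(BJ)/def2-SVP moves the barrier, counted from the reactant at its lowest located minimum, by 0.8 kcal/mol, which counts as about the same.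

And with the other basis set? Here we find a barrier of 13.9 kcal/mol in electronic energy above the reactant at its lowest located minimum at M06-2X/def2-TZVP//B3LYP-D3(BJ)/def2-SVP in the gas phase. For the step as a whole, the entry is a reaction energy of -19.5 kcal/mol in electronic energy between the separate, relaxed molecules of the two sides at M06-2X/def2-TZVP//B3LYP-D3(BJ)/def2-SVP in the gas phase. In electronic energy in the gas phase, the change from B3LYP-D3(BJ)/def2-SVP to M06-2X/def2-TZVP//B3LYP-D3(BJ)/def2-SVP raises the barrier, counted from the reactant at its lowest located minimum, by 2.8 kcal/mol.

The final level on the board is ωB97X-D/6-311+G(d,p). Its column holds a barrier of 13.7 kcal/mol in electronic energy above the reactant at its lowest located minimum at ωB97X-D/6-311+G(d,p)//B3LYP-D3(BJ)/def2-SVP in the gas phase. Next to that we enter a reaction energy of -22.1 kcal/mol in electronic energy between the separate, relaxed molecules of the two sides at ωB97X-D/6-311+G(d,p)//B3LYP-D3(BJ)/def2-SVP in the gas phase. In electronic energy in the gas phase, the change from B3LYP-D3(BJ)/def2-SVP to ωB97X-D/6-311+G(d,p)//B3LYP-D3(BJ)/def2-SVP raises the barrier, counted from the reactant at its lowest located minimum, by 2.6 kcal/mol.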